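The forecaster thought of a very reactive dipole on seeing `[CH2:1]=[NH+:6][CH2-:9].C[C:7]#[C:5]CO>>C[C:7]1=[C:5](CO)[CH2:9][NH:6][CH2:1]1`.

I read the drawing for myself before going on. N6 sits between two carbons, C1 and C9. N6 bears a formal plus charge and C9 a formal minus charge. C1 is joined to N6 by a double bond. On the other side, C7 carries a methyl group and C5 a hydroxymethyl group, with a triple bond between them. Two bonds form, C1-C7 and C9-C5. That closes a ring of five atoms. C1-N6 drops to a single bond, and C7-C5 ends as a double bond in the ring.

As drawn, from left to right, this step is a 1,3-dipolar cycloaddition of an azomethine ylide to an alkyne.

Partner A is `[CH2:1]=[NH+:6][CH2-:9]`, which bears C1, N6 and C9, and partner B is `C[C:7]#[C:5]CO`, which bears C5 and C7.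

I keep to the forecaster's reasoning for now. The forecaster reasoned that partner A was an unstabilized dipole and very reactive. The forecaster argued that the two alkyl-type groups on partner B would add some resistance. It thought those groups would also slightly weaken the alkyne as an acceptor. The barrier should then sit somewhat above that of a bare alkyne. The forecaster reasoned that two strong new sigma bonds would outweigh the lost pi bond and the lost delocalization of the dipole. It concluded that the step would be strongly exothermic. A step like that should have an early transition state, with both forming bonds still long. The forecaster reasoned that the hydroxymethyl group would leave C5 marginally more electron-poor than C7. It expected C9-C5 to be slightly shorter than C1-C7.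

That is everything on the table. Now I open the calculation, and the energies come first.

Unless the sentence names something else, read every energy as electronic energy at ωB97M-V/def2-TZVP on geometries from B3LYP-D3(BJ)/def2-SVP in the gas phase and every barrier as measured from the separated molecules.

I start from the complex of the two partners. The calculation gives a barrier of 4.8 kcal/mol at ωB97M-V/def2-TZVP//B3LYP-D3(BJ)/def2-SVP in the gas phase, in electronic energy, above the complex of the two partners.

Now I step back to the separated molecules. The climb from there comes out as a barrier of 1.7 kcal/mol at ωB97M-V/def2-TZVP//B3LYP-D3(BJ)/def2-SVP in the gas phase, in electronic energy, above the separated molecules.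

The blind forecast of 14.0 kcal/mol for the barrier in electronic energy above the separated molecules at ωB97M-V/def2-TZVP//B3LYP-D3(BJ)/def2-SVP in the gas phase turned out 12.3 kcal/mol too high.

Next I take the whole step, from one side of the arrow to the other. It comes with a -86.7 kcal/mol reaction energy at ωB97M-V/def2-TZVP//B3LYP-D3(BJ)/def2-SVP in the gas phase, in electronic energy, between the separate, relaxed molecules of the two sides.

What lies between the two ends? The path runs in one stage.

I go to the saddle point and take the bond on the methyl side. The optimised structure has C1-C7 measuring 2.49 Å at the transition state.

The forecast of 2.28 Å for C1-C7 turned out 0.21 Å too short.

Now the bond on the hydroxymethyl side. Here the same structure has C9-C5 measuring 2.51 Å.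

The forecast of 2.22 Å for C9-C5 turned out 0.29 Å too short.

I set the two side by side. C1-C7 at the transition state, 2.49 Å, and C9-C5, 2.51 Å, are about the same.

For scale I need the finished ring. It has C1-C7 measuring 1.52 Å at the product end of the path and C9-C5 measuring 1.52 Å.

Distances alone leave me short of an answer, so I turn to electrons. Charges are IAO charges and bond orders are Wiberg bond orders in the IAO basis, at B3LYP-D3(BJ)/def2-SVP.

Charge moves between the partners. Partner A has given up 0.12 e of charge at the transition state, and partner B has taken up 0.12 e of charge at the transition state.

How far have the bonds come? At the saddle point I find a bond order of 0.20 for C1-C7 at the transition state and a bond order of 0.19 for C9-C5.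

The bonds of the old framework stand at a bond order of 1.36 for C1-N6, a bond order of 2.57 for C7-C5 and a bond order of 1.36 for N6-C9.

I want this as progress along the path. C1-C7 has made 19% of its change in bond order, and C9-C5 has made 18% of its change in bond order.

On average the two forming bonds stand at 19% of their change in bond order.

C1-C7 and C9-C5 are about equally far along at the transition state.

The blind forecast that the transition state would be early holds: the transition state is early.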